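Which bonds have to be made and which have to be broken to get from one side to the other of `c1ccc([C:4]#[N+:7][N-:3][C:1](c2cccnc2)=[CH2:2])cc1>>c1ccc([C:4]2=[N:7][N:3]=[C:1](c3cccnc3)[CH2:2]2)cc1`?

The step drawn here, read from left to right, is a 1,5-electrocyclisation of an N-vinyl nitrile imine.

One bond has to be made: C4-C2 forms, and it is the new bond that the right-hand side shows and the left-hand side lacks. The drawing shows no bond that breaks outright. What goes is multiple bonding: C4-N7 drops from a triple to a double bond, and C1-C2 drops to a single bond. N3-C1 rises to a double bond. Each side holds one molecule, and the two are isomers.

The molecule on the left is an open chain with two formal charges, a plus on N7 and a minus on N3. One end of that chain is C4, which carries a phenyl group. The other end is C2, a methylene end with two hydrogens. C1 carries a pyridine ring, bound through a carbon meta to the ring nitrogen. C4 has two bonding partners on the left, and the new bond gives it a third. C2 has three bonding partners on the left and four on the right.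

The molecule on the right is neutral, with neither formal charge left. Its open chain has become a five-membered ring of three carbons and two nitrogens, and the phenyl group and the pyridine ring are substituents on that ring.

Everything here is at B3LYP-D3(BJ)/def2-SVP in the gas phase, the geometries and harmonic frequencies too; a reaction energy here is the product side's energy less the reactant side's, taken between the reactant and the product, each at its lowest located minimum; throughout this class one molecule becomes another; free energies are for ideal gases at 298.15 K, each species at 1 atm.

This step has an electronic reaction energy of -41.9 kcal/mol; in free energy it stands at -38.0 kcal/mol: a correction of +3.9 kcal/mol.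

Zero-point energy and thermal enthalpy give +0.7 kcal/mol of the correction, the entropy term +3.2 kcal/mol.

Whatever the class, over 14,077 computed steps in which one molecule becomes another, the largest with 26 non-hydrogen atoms, the median correction is 0.0 kcal/mol, four in five from -1.7 kcal/mol to +2.8 kcal/mol; so a step of no known class is estimated by its electronic reaction energy unchanged, with 2.8 kcal/mol as the margin.

Among 133 counted steps of this class the median correction is +3.5 kcal/mol; +2.4 kcal/mol to +4.0 kcal/mol holds four in five; this step's own correction lies inside that range.

With the class known, add 3.5 kcal/mol to a further step's electronic reaction energy to get the one in free energy, with a margin of 1.1 kcal/mol (how far that range reaches from its median); the margins told here describe the correction's spread, not the reaction energy's accuracy.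

This step by the coarser rule: -41.9 kcal/mol unchanged, against -38.0 kcal/mol from the calculation, a gap of 3.9 kcal/mol, outside that rule's margin of 2.8 kcal/mol.

With the class known, -41.9 kcal/mol plus 3.5 kcal/mol comes to -38.4 kcal/mol, which leaves 0.4 kcal/mol to the computed -38.0 kcal/mol, inside the class's margin of 1.1 kcal/mol; of the two the class's rule lands nearer. With the geometries unchanged, a better level, ωB97M-V/def2-TZVP, gives this step an electronic reaction energy of -52.4 kcal/mol.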